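`Cl[c:3]1nc[cH:8][n:4][n:6]1.COc1cccc(C[C:5]#[CH:7])c1`

The triazine ring bears a chlorine atom on C3, which also has N6 and a ring nitrogen without a label as neighbours, and a hydrogen on C8, which has N4 and a ring carbon as neighbours. In the alkyne, the terminal carbon C7 bears a hydrogen and the internal carbon C5 a methylene group, which links it to a benzene ring with a methoxy group in the meta position: `Cl[c:3]1nc[cH:8][n:4][n:6]1.COc1cccc(C[C:5]#[CH:7])c1>>COc1cccc(C[c:5]2[cH:8]cn[c:3](Cl)[cH:7]2)c1.[N:4]#[N:6]`. The step drawn here, read from left to right, is a Diels-Alder reaction of a triazine or pyridazine with an alkyne in which dinitrogen leaves in the same kinetic step. From the saddle point the path followed at this level leads down to the aromatic ring and dinitrogen; at the bicyclic adduct's geometry, far below the saddle point, it crosses a nearly flat shelf, falling only a little, without stopping at a minimum: on this path cycloaddition and loss of dinitrogen are one step. The alkyne adds across the triazine at C3 and C8, which stand para to each other. C3-C7 forms and C8-C5 forms, and these two bonds join the hydrogen-bearing alkyne carbon to the chlorine-bearing ring carbon and the methylene-bearing alkyne carbon to C8. C3-N6 breaks and N4-C8 breaks, which releases N4 and N6 as one molecule, and N6-N4 becomes the triple bond of dinitrogen. C7-C5, the triple bond of the alkyne, becomes a bond of the new pyridine ring, to which the alkyne supplies two of the six ring atoms. In that ring, C7 stands between C3 and C5, and C5, with its methylene group, stands para to the nitrogen without a label. No structure was relaxed in a solvent model: each such model acts on the gas-phase geometries as they are; barriers are told in electronic energy, at B3LYP-D3(BJ)/def2-SVP; a barrier is counted from the separated molecules. In a conductor-like polarizable continuum model of acetonitrile this step's barrier is 18.2 kcal/mol; in the SMD (solvation model based on density) continuum model of acetonitrile it is 19.6 kcal/mol; that makes a shift of +1.4 kcal/mol. Taking the 208 counted steps of the class together, eight of ten shifts lie from +0.4 kcal/mol to +1.4 kcal/mol, around a median of +0.9 kcal/mol; this step, itself counted, lies at the upper edge of that span. When a further step of the class is taken up, its barrier in the conductor-like model of acetonitrile plus 0.9 kcal/mol stands for the one in the SMD model of acetonitrile; the margin that goes with the estimate is 0.5 kcal/mol (so far does the span reach from its median); the margin is as wide as the shift scatters in the class and says nothing of a model's accuracy; the margin of this class is larger than half of its median shift (0.5 kcal/mol against 0.9 kcal/mol): in eight of ten counted steps the barrier shifts the same way, by +0.4 kcal/mol at one end and +1.4 kcal/mol at the other. With this step's own numbers the rule reads 18.2 kcal/mol plus 0.9 kcal/mol, or 19.1 kcal/mol; the calculation in the SMD model of acetonitrile gives 19.6 kcal/mol; the gap, 0.5 kcal/mol, lies inside the margin; without the 0.9 kcal/mol of the rule the gap is 1.4 kcal/mol.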